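In `O=[C:7]=[C:1](F)F.CN(C)C(=O)C[C:3]#[CH:2]>>CN(C)C(=O)C[C:3]1=[CH:2][C:7](=O)[C:1]1(F)F` the two bonds to make are C1-C3 and C7-C2, and no bond breaks outright. C1-C7 drops to a single bond. C2-C3 drops to a double bond. C1 carries the two fluorines, C7 the oxygen, C3 the methylene leading to the dimethylamide group, and C2 the alkyne hydrogen. C1 stays joined to C7 and C3 stays joined to C2, so a ring closes. The product `CN(C)C(=O)CC1=CC(=O)C1(F)F` has a four-membered ring. The step drawn here, read from left to right, is a [2+2] cycloaddition of a ketene with an alkyne to a cyclobutenone.

How high is the barrier of this step, and which number gets that name? In which kind of energy is it quoted, and from which zero is it counted?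

Convention for these notes: the setting, unless another is named: electronic energy, ωB97M-V/def2-TZVP//B3LYP-D3(BJ)/def2-SVP, the gas phase, with a barrier measured from the separated molecules. The calculation places the saddle point at a barrier of 5.0 kcal/mol in electronic energy above the separated molecules at ωB97M-V/def2-TZVP//B3LYP-D3(BJ)/def2-SVP in the gas phase.

Do the vibrational terms move this number? Next comes a barrier of 5.7 kcal/mol in electronic energy with zero-point energy above the separated molecules at ωB97M-V/def2-TZVP//B3LYP-D3(BJ)/def2-SVP in the gas phase. And the thermal correction on top of that? The saddle point carries a barrier of 5.1 kcal/mol in enthalpy above the separated molecules at ωB97M-V/def2-TZVP//B3LYP-D3(BJ)/def2-SVP in the gas phase. Now the move to a free energy. Here the calculation has a barrier of 18.5 kcal/mol in free energy (harmonic, 1 atm) above the separated molecules at ωB97M-V/def2-TZVP//B3LYP-D3(BJ)/def2-SVP in the gas phase. The treatment of the low modes is the next thing to change. That treatment gives a barrier of 19.2 kcal/mol in free energy (low modes after Grimme, 1 atm) above the separated molecules at ωB97M-V/def2-TZVP//B3LYP-D3(BJ)/def2-SVP in the gas phase.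

The standard state names the reference that every species in a free energy is referred to, and for a dissolved species that reference is a fixed molar concentration in place of a fixed gas pressure. With that reference the saddle point has a barrier of 16.6 kcal/mol in free energy (harmonic, 1 M) above the separated molecules at ωB97M-V/def2-TZVP//B3LYP-D3(BJ)/def2-SVP in the gas phase. The low-mode treatment on the same reference has a barrier of 17.3 kcal/mol in free energy (low modes after Grimme, 1 M) above the separated molecules at ωB97M-V/def2-TZVP//B3LYP-D3(BJ)/def2-SVP in the gas phase.

Now the zero. Two partners can be counted from as separated molecules or from the complex that they form. The other zero gives a barrier of 10.6 kcal/mol in electronic energy above the complex of the two partners at ωB97M-V/def2-TZVP//B3LYP-D3(BJ)/def2-SVP in the gas phase. Its free-energy counterpart is a barrier of 12.2 kcal/mol in free energy (low modes after Grimme, 1 M) above the complex of the two partners at ωB97M-V/def2-TZVP//B3LYP-D3(BJ)/def2-SVP in the gas phase. How far apart do the two zeros lie? Counted from the complex of the two partners the barrier in electronic energy at B3LYP-D3(BJ)/def2-SVP in the gas phase is 8.1 kcal/mol higher than counted from the separated molecules. One caution: in a basis of this size each partner borrows the other's basis functions once the two are close, which lowers the complex and the transition state by a few kcal/mol against the separated molecules (basis-set superposition).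

Last, where the step leads. The step shows a reaction energy of -66.5 kcal/mol in electronic energy between the minima at the two ends of the path at B3LYP-D3(BJ)/def2-SVP in the gas phase. It also shows a reaction energy of -67.5 kcal/mol in electronic energy between the minima at the two ends of the path at ωB97M-V/def2-TZVP//B3LYP-D3(BJ)/def2-SVP in the gas phase.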